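`Fc1c(F)c(F)c([C:1]#[N+:8][CH2-:4])c(F)c1F.C1CC[C:9](=[O:7])C1`

How high is the barrier of the step below, and how far does that number differ from one level of theory to another on the same geometries?

C1 carries a pentafluorophenyl ring and is joined by a triple bond to N8, which bears a formal positive charge. N8 also holds the methylene end C4, which bears the formal negative charge. In the other molecule, C9 is the carbonyl carbon of a cyclopentanone ring, O7 is its oxygen, and two ring methylene groups sit next to C9. The reaction as drawn is `Fc1c(F)c(F)c([C:1]#[N+:8][CH2-:4])c(F)c1F.C1CC[C:9](=[O:7])C1>>Fc1c(F)c(F)c([C:1]2=[N:8][CH2:4][O:7][C:9]23CCCC3)c(F)c1F`. The step drawn here, read from left to right, is a 1,3-dipolar cycloaddition of a nitrile ylide to a carbonyl group. Two bonds form: C1-C9 links the carbon bearing the fluorinated ring to the carbonyl carbon, and C4-O7 links the methylene end to the carbonyl oxygen. C9-O7 drops to a single bond, and C1-N8 drops from a triple to a double bond. The product holds a new five-membered ring, spiro-joined to the carbocycle of the ketone.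

The saddle point and the minima on both sides were optimised at B3LYP-D3(BJ)/def2-SVP in the gas phase, and every other level here is a single point on those geometries. How high is the barrier at the level of the geometry? What does each other level give for this saddle point, what reaction energy belongs to each, and how far does each barrier stand from the first value?

Energies are given in electronic energy at B3LYP-D3(BJ)/def2-SVP in the gas phase and a barrier is counted from the separated molecules, unless something else is named. The climb to the saddle point comes to a barrier of 3.8 kcal/mol at B3LYP-D3(BJ)/def2-SVP in the gas phase, in electronic energy, above the separated molecules. With the same functional on a second basis set, those geometries yield a barrier of 6.7 kcal/mol at B3LYP-D3(BJ)/def2-TZVP//B3LYP-D3(BJ)/def2-SVP in the gas phase, in electronic energy, above the separated molecules. A second functional on the first basis set brings a barrier of 3.2 kcal/mol at PBE0-D3(BJ)/def2-SVP//B3LYP-D3(BJ)/def2-SVP in the gas phase, in electronic energy, above the separated molecules. That functional on the second basis set gives a barrier of 5.6 kcal/mol at PBE0-D3(BJ)/def2-TZVP//B3LYP-D3(BJ)/def2-SVP in the gas phase, in electronic energy, above the separated molecules. The fifth level, with a functional and a basis set of its own, has a barrier of 5.7 kcal/mol at M06-2X/6-31G(d)//B3LYP-D3(BJ)/def2-SVP in the gas phase, in electronic energy, above the separated molecules.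

Now the reaction energies, in the same order of levels. For the whole step the calculation finds a -50.1 kcal/mol reaction energy at B3LYP-D3(BJ)/def2-SVP in the gas phase, in electronic energy, between the separate, relaxed molecules of the two sides. The second basis set, on those geometries, has a -44.2 kcal/mol reaction energy at B3LYP-D3(BJ)/def2-TZVP//B3LYP-D3(BJ)/def2-SVP in the gas phase, in electronic energy, between the separate, relaxed molecules of the two sides. The second functional brings a -58.0 kcal/mol reaction energy at PBE0-D3(BJ)/def2-SVP//B3LYP-D3(BJ)/def2-SVP in the gas phase, in electronic energy, between the separate, relaxed molecules of the two sides and a -53.7 kcal/mol reaction energy at PBE0-D3(BJ)/def2-TZVP//B3LYP-D3(BJ)/def2-SVP in the gas phase, in electronic energy, between the separate, relaxed molecules of the two sides. The fifth level comes to a -59.2 kcal/mol reaction energy at M06-2X/6-31G(d)//B3LYP-D3(BJ)/def2-SVP in the gas phase, in electronic energy, between the separate, relaxed molecules of the two sides.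

What remains is the distance of each barrier from the value at the level of the geometry. In electronic energy in the gas phase, the change from B3LYP-D3(BJ)/def2-SVP to B3LYP-D3(BJ)/def2-TZVP//B3LYP-D3(BJ)/def2-SVP raises the barrier, counted from the separated molecules, by 2.9 kcal/mol. For the second functional on the first basis set, in electronic energy in the gas phase, the change from B3LYP-D3(BJ)/def2-SVP to PBE0-D3(BJ)/def2-SVP//B3LYP-D3(BJ)/def2-SVP moves the barrier, counted from the separated molecules, by 0.6 kcal/mol: the two values count as about the same. On the second basis set, in electronic energy in the gas phase, the change from B3LYP-D3(BJ)/def2-SVP to PBE0-D3(BJ)/def2-TZVP//B3LYP-D3(BJ)/def2-SVP raises the barrier, counted from the separated molecules, by 1.8 kcal/mol. For the fifth level, in electronic energy in the gas phase, the change from B3LYP-D3(BJ)/def2-SVP to M06-2X/6-31G(d)//B3LYP-D3(BJ)/def2-SVP raises the barrier, counted from the separated molecules, by 1.9 kcal/mol.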